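How high is the barrier when one aryl ring of a biaryl passes through the plane of its partner, and how far apart do the answers lie for molecules of different build? The drawings offer `C1[C@](O)(C)C[C@@H]([C@H](C1)C(C)C)c1[c:7]([OH:10])[c:5]([cH:2]c(CC=C)c1)-[c:6]1[c:8](ccc(CC=C)[cH:3]1)[OH:4]`, case A, and `c1c(O)ccc(-c2cc(c(c3c2cccc3OC)O)-c2c(c3c(cc[cH:12][c:14]3[c:13](-[c:11]3[cH:16]cc(c[c:17]3[OH:15])O)[cH:18]2)OC)O)c1O`, case B.

Case A holds its axis at C6-C5, a single bond between carbons of benzene rings. Each of those rings carries an allyl group and a hydroxy group, and the ring of C5 also bears a cyclohexane ring, itself substituted with a hydroxy group, a methyl group and an isopropyl group. Case B holds its axis at C13-C11, a single bond from a naphthalene unit to a benzene ring with hydroxy groups. That naphthalene unit is joined to a further one, and each unit bears a methoxy group, a hydroxy group and a dihydroxyphenyl ring.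

A neural network potential named OrbMol v2 yielded the coordinates and energies. What the drawings share at the moving part is a bond from one aromatic carbon to another, with a hydroxy-bearing benzene ring on one side. What differs there is the partner: a benzene ring in case A, a naphthalene unit in case B. The step, each time, is a biaryl-type turn through the plane.

Case A comes first. Around C6-C5 of case A, C8 bears a hydroxy group, C3 bears a hydrogen, C7 bears a hydroxy group and C2 bears a hydrogen. The cyclohexane ring stands on the ring carbon bonded to C7, the allyl group of that ring on the carbon bonded to C2, and the allyl group of the other ring on the carbon bonded to C3. Going through the plane brings C8 of case A past C2 and C3 past C7. At the transition state the twist about C6-C5 of case A comes to 1°; it is about 55° at the start and about 60° at the end. The dihedral angle C8-C6-C5-C7 of case A is 179° at the transition state. Where C8 of case A passes C2, the nearest approach is O4···H2 at 1.94 Å. At the transition state, where C3 of case A meets C7, H3···O10 is down to 1.94 Å. C6-C5 of case A moves from 1.49 Å through 1.51 Å in the transition state to 1.49 Å. The angle C6-C5-C7 of case A is 121° at the start, 124° at the transition state and 121° at the end. Barriers count from the starting form, in gas-phase electronic energy. The computation returns a barrier of 9.0 kcal/mol for case A. One starting conformer of each molecule was followed. The end minus the start of case A comes to 0.4 kcal/mol, and the two count as level. The potential mimics ωB97M-V with def2-TZVPD.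

Case B follows the same course. Next to the axis of case B, C17 bears a hydroxy group, C16 bears a hydrogen, C14 belongs to a fused ring and C18 bears a hydrogen. Going through the plane brings C14 of case B past C16 and C18 past C17. The twist about C13-C11 of case B reads 14° in the transition state, against about 75° at the start and about 70° at the end. At the transition state the torsion angle C14-C13-C11-C17 of case B comes to 161°. The hydrogen H12 stands on the ring carbon bonded to C14, in the far ring of the naphthalene unit. Where C14 of case B passes C16, the nearest approach is H12···H16 at 1.65 Å. Where C18 of case B passes C17, the nearest approach is H18···O15 at 2.01 Å. The angle C14-C13-C11 of case B reads 126° at the saddle, against 121° at the start and 121° at the end. C13-C11 of case B is 1.49 Å at the start, 1.51 Å at the transition state and 1.49 Å at the end. The path reaches a saddle point 18.5 kcal/mol above the start for case B. The end minus the start of case B comes to 0.3 kcal/mol, and the two count as level.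

From case A to case B the barrier goes up by 9.5 kcal/mol. That figure compares the saddle points of the paths followed here, each counted from its own start. The molecules differ in more than the groups beside the axis. The naphthalene units of case B and the cyclohexane ring of case A both belong to that account. A single transition state was computed for each molecule, and others may exist.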